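Look at the two partners and ask what stands on each reacting atom. In `CC(=O)/[CH:5]=[N+:3](/C)[O-:8]`, C5 carries one hydrogen and an acetyl group, N3 carries a methyl group and the positive formal charge, and O8 bears the negative one. In `O=[N+]([O-])[C:9]1=[CH:7]CCC1`, a five-membered carbon ring holds the double bond C9-C7. C9 carries the nitro group, and C7 carries one hydrogen.

What happens to them? Here is the whole step: `CC(=O)/[CH:5]=[N+:3](/C)[O-:8].O=[N+]([O-])[C:9]1=[CH:7]CCC1>>CC(=O)[C@H:5]1[N:3](C)[O:8][C@@H:7]2CCC[C@:9]12[N+](=O)[O-]`. Read the two sides and you see that C5-C9 forms and O8-C7 forms. C5-N3 drops to a single bond, and C9-C7 drops to a single bond. The step drawn here, read from left to right, is a 1,3-dipolar cycloaddition of a nitrone to an alkene. The ring that holds the reacting double bond sits under the dipole's middle atom, and the group on that ring's reacting carbon points away from that atom.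

At the saddle point the reacting atoms form a ring of five atoms, and the carbonyl group on C5 is s-trans: its oxygen lies on the side of its bond to C5 away from the double bond C5-N3. That saddle point and the minima on both sides were optimised at B3LYP-D3(BJ)/def2-SVP, in the gas phase, and every other level here is a single point on those geometries.

So what is open? How high is the barrier at each level, and how far does the number differ from one level to the next? What follows is electronic energy at B3LYP-D3(BJ)/def2-SVP in the gas phase, with each barrier counted from the separated molecules, wherever nothing else is named.

The level of the optimisation gives the step a barrier of 9.2 kcal/mol at B3LYP-D3(BJ)/def2-SVP in the gas phase, in electronic energy, above the separated molecules. The first single point brings a barrier of 21.6 kcal/mol at B3LYP/6-31G(d)//B3LYP-D3(BJ)/def2-SVP in the gas phase, in electronic energy, above the separated molecules. With the second single point you meet a barrier of 12.4 kcal/mol at M06-2X/6-311+G(d,p)//B3LYP-D3(BJ)/def2-SVP in the gas phase, in electronic energy, above the separated molecules.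

And the product side? The level of the optimisation places it at a reaction energy of -27.3 kcal/mol at B3LYP-D3(BJ)/def2-SVP in the gas phase, in electronic energy, between the separate, relaxed molecules of the two sides. From the first single point comes a reaction energy of -15.8 kcal/mol at B3LYP/6-31G(d)//B3LYP-D3(BJ)/def2-SVP in the gas phase, in electronic energy, between the separate, relaxed molecules of the two sides. The second single point yields a reaction energy of -34.2 kcal/mol at M06-2X/6-311+G(d,p)//B3LYP-D3(BJ)/def2-SVP in the gas phase, in electronic energy, between the separate, relaxed molecules of the two sides.

Now set each single point beside the level of the optimisation, taking the barrier alone. From B3LYP-D3(BJ)/def2-SVP to B3LYP/6-31G(d)//B3LYP-D3(BJ)/def2-SVP the barrier, counted from the separated molecules, rises by 12.4 kcal/mol; both barriers are in electronic energy in the gas phase. For the second single point, from B3LYP-D3(BJ)/def2-SVP to M06-2X/6-311+G(d,p)//B3LYP-D3(BJ)/def2-SVP the barrier, counted from the separated molecules, rises by 3.2 kcal/mol; both barriers are in electronic energy in the gas phase.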